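On seeing the structures, the forecaster thought of a ring expansion in which one carbon is handed from nitrogen to oxygen. The reactant is `C[CH:8]1C[N:4]1[C:7](N)=[O:6]`, a three-membered ring whose nitrogen N4 carries the group built on C7, with O6 drawn doubly bonded to C7 and an amino group beside it. The product is `C[CH:8]1C[N:4]=[C:7](N)[O:6]1`, a five-membered ring. Between the two drawings C8-N4 breaks and C8-O6 forms. In the drawn structures C7-O6 drops to a single bond and C7-N4 rises to a double bond. The reacting atoms C8, N4, C7 and O6 make up a ring of four atoms at the transition state.

The forecaster reasoned that the methyl group on C8 would help that carbon carry positive charge at the transition state. It reasoned that the amino group on C7 would push electron density toward O6 and make the oxygen a good nucleophile. Opening the small ring was expected to make the loss of the bond to nitrogen cheaper. Against that, the forecaster argued that the oxygen could not reach C8 from the back side, so that the change would be a front-side slip with charge separation. With nothing around the molecule to steady such charges, the barrier should be high though not prohibitive. For the geometry, the forecaster pictured the breaking bond as well stretched, and it thought that the new bond to oxygen would still be long because the oxygen would come in behind the ionisation. The forecaster judged that bond breaking would stand only slightly ahead of bond making and that the change as a whole would release much energy. The forecaster concluded that the transition state would be central.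

Now the saddle point as the calculation has it. Its geometry shows 2.17 Å for C8-N4 and 2.39 Å for C8-O6 at the transition state. For what stands behind those lengths, the bond orders are of Wiberg's kind, in the IAO basis and the charges are IAO charges, at B3LYP-D3(BJ)/def2-SVP on the data set's geometries. The calculation gives C8-N4 with a bond order of 0.40 at the transition state and C8-O6 with a bond order of 0.18. On how far each has come: C8-N4 stands at 58% of its change in bond order, and C8-O6 stands at 18% of its change in bond order. C8-N4 is further along than C8-O6 at the transition state. That lead of bond breaking over bond making is larger than the slight one that the forecaster expected. On average the two forming and breaking bonds stand at 38% of their change in bond order at the transition state. The two bonds inside the C7 unit appear as C7-O6 with a bond order of 1.46 and C7-N4 with a bond order of 1.27. On the question of charge, the calculation gives C8 with a charge of 0.09 e, O6 with a charge of -0.57 e and N4 with a charge of -0.45 e.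

What does this cost? A word on the convention: what follows is electronic energy at B3LYP-D3/TZVP in the gas phase wherever nothing else is named, with each barrier counted from the reactant as the data set optimised it on its own. The RGD1 data set reports no path followed from this saddle point at a DFT level; it assigned the saddle point to this reaction with a trained classifier; the energies, at B3LYP-D3/TZVP, are the set's own, and the bond orders and charges are ours, at B3LYP-D3(BJ)/def2-SVP on the set's geometries. The data set lists this step in the opposite direction: the side told here as the reactant is the one that it lists as the product, and the barrier told here is counted from the data set's own energies of the saddle point and of that side. For the step from the three-membered ring the calculation gives a barrier in electronic energy at B3LYP-D3/TZVP in the gas phase (above the reactant as the data set optimised it on its own) that comes to 41.1 kcal/mol. The two sides differ by a reaction energy of -8.3 kcal/mol in electronic energy at B3LYP-D3/TZVP in the gas phase (between the molecules of the two sides, each as the data set optimised it on its own). The way back from the five-membered ring has a reverse barrier in electronic energy at B3LYP-D3/TZVP in the gas phase (above the product as the data set optimised it on its own) that comes to 49.5 kcal/mol.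

That leaves the forecast to be set against these numbers, item by item. On the bond to nitrogen: the blind forecast of 2.25 Å for C8-N4 at the transition state came out 0.08 Å too long, which counts as a hit. On the bond to oxygen: the forecast of 2.00 Å for C8-O6 came out 0.39 Å too short. On the height of the step: the blind forecast of 38.0 kcal/mol for the barrier in electronic energy at B3LYP-D3/TZVP in the gas phase (above the reactant as the data set optimised it on its own) came out 3.1 kcal/mol too low. On the look of the saddle point: the blind forecast that the transition state would be central does not hold: the saddle point is early.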